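`Clc1cccc(/[CH:2]=[S+:3]/[O-:6])c1.CS[C:5]#[C:4]C`

Student: How do these two molecules join into one ring, and how high is the way there?

Tutor: Let us take it slowly and start with the bonds. Two new bonds have to be made, C2-C4 and O6-C5, and the reaction as drawn is `Clc1cccc(/[CH:2]=[S+:3]/[O-:6])c1.CS[C:5]#[C:4]C>>CS[C:5]1=[C:4](C)[C@H:2](c2cccc(Cl)c2)[S:3][O:6]1`. Nothing breaks outright in that drawing, though C2-S3 drops to a single bond, and C4-C5 is drawn triple in the alkyne and double in the ring. S3 and O6 stay joined, with a single line between them on both sides.

Now read the left side atom by atom. C2 carries a hydrogen and the chlorophenyl ring, and it is doubly bonded to S3. S3 carries O6, with a formal plus charge on S3 and a formal minus charge on O6. In the other molecule, C4 carries a methyl group and C5 carries the methylthio group. On the right side a ring of five atoms stands, running C2, S3, O6, C5, C4 and back to C2. C2 has four single bonds there, and the formal charges are gone.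

The step drawn here, read from left to right, is a 1,3-dipolar cycloaddition of a sulfine (a thiocarbonyl oxide) to an alkyne.

C2-C4 and O6-C5 are the new bonds to keep in view. How they come about, and at what cost in energy, stays open for now. One convention for the numbers ahead: energies are given in electronic energy at B3LYP-D3(BJ)/def2-SVP in the gas phase, unless something else is named, and a barrier is counted from the complex of the two partners. Bond orders are Wiberg bond orders in the IAO basis.

Now we follow the path from the left side of the drawing to the right. Watch C2-C4 and O6-C5: 24% into the stretch of the path in which the bonds change, the electronic energy at B3LYP-D3(BJ)/def2-SVP in the gas phase stands at 17.6 kcal/mol above the complex of the two partners; C2-C4 is 2.17 Å long (bond order 0.32), O6-C5 is 2.65 Å long (0.12).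

Where does the transition state lie on this stretch? The transition state comes at 31% of the stretch of the path in which the bonds change. How far have the two forming bonds come there? The two forming bonds have made 30% of their change in bond order at the transition state, on average: by that measure (under 40% early, over 60% late) it is early; where it lies on the way, in per cent of the stretch, is another measure. Which of the two has come further? C2-C4 is further along than O6-C5 at the transition state. And how high is the barrier at that place? The calculation gives a barrier in electronic energy above the complex of the two partners at B3LYP-D3(BJ)/def2-SVP in the gas phase that comes to 18.2 kcal/mol. Beside it stands a barrier in electronic energy above the complex of the two partners at ωB97M-V/def2-TZVP//B3LYP-D3(BJ)/def2-SVP in the gas phase that comes to 25.4 kcal/mol.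

Do C2-C4 and O6-C5 change together or one after the other? Along the path O6-C5 lags behind C2-C4. C2-C4 is half changed at 33% of the stretch of the path in which the bonds change, and O6-C5 is half changed at 71% of that stretch. The path runs in one stage.

Now look again at O6-C5 and C2-C4: 76% into the stretch of the path in which the bonds change, the electronic energy at B3LYP-D3(BJ)/def2-SVP in the gas phase stands at 5.8 kcal/mol below the complex of the two partners; C2-C4 is 1.56 Å long (bond order 0.93), O6-C5 is 1.94 Å long (0.60). At 76% of that stretch the path is not yet at its end: the energy there lies 43.1 kcal/mol above the minimum at the product end of the path. The whole step has a reaction energy of -48.9 kcal/mol in electronic energy between the minima at the two ends of the path at B3LYP-D3(BJ)/def2-SVP in the gas phase. Oxidised sulfur needs a larger basis than def2-SVP. This step's reaction energy is better taken from ωB97M-V/def2-TZVP, which on the same geometries gives -43.7 kcal/mol.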